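Look at the bonds in play in `CC(C)(C)[C-:8]([N+:9]#[C:3]C)[C:6](C)=[O:5]>>CC(C)(C)[c:8]1[n:9][c:3](C)[o:5][c:6]1C`. One bond forms, C3-O5, and no drawn bond breaks. Everything else is a reorganisation of bonds that are already there. C6-O5 drops to a single bond. C8-C6 gains double-bond character. C3-N9 is drawn triple on the left and as a ring bond on the right. Now read the charges and groups. On the left, C8 carries the formal negative charge and the tert-butyl group, N9 carries the formal positive charge, and C6 belongs to the acetyl group on C8. The methyl group on C3 stays on C3. The product is a five-membered ring with no formal charges.

The step drawn here, read from left to right, is a ring closure of a C-acyl nitrile ylide to an oxazole.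

What is open here? How high is the barrier to this closure? And when you say "the barrier", which number do you mean? Does the figure move when you change the kind of energy? Does the standard state touch it? One saddle point can be quoted as several numbers, and each of them is correct. You need to fix your terms, then. Unless something else is named, an energy here is an electronic energy at ωB97M-V/def2-TZVP on geometries from B3LYP-D3(BJ)/def2-SVP in the gas phase, and a barrier is counted from the reactant at its lowest located minimum.

How high, then? The calculation gives this closure a barrier in electronic energy above the reactant at its lowest located minimum at ωB97M-V/def2-TZVP//B3LYP-D3(BJ)/def2-SVP in the gas phase that comes to 4.6 kcal/mol. Now walk through the kinds of energy, one at a time, and keep your eye on the same saddle point. Add the zero-point energy and you arrive at a barrier in electronic energy with zero-point energy above the reactant at its lowest located minimum at ωB97M-V/def2-TZVP//B3LYP-D3(BJ)/def2-SVP in the gas phase that comes to 4.3 kcal/mol. What comes next? For the enthalpy, the closure has a barrier in enthalpy above the reactant at its lowest located minimum at ωB97M-V/def2-TZVP//B3LYP-D3(BJ)/def2-SVP in the gas phase that comes to 3.9 kcal/mol.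

What is a free energy of activation? It is the height that enters the rate constant of a step, with the thermal motion of the molecules counted in. For this closure you find a barrier in free energy (harmonic, 1 atm) above the reactant at its lowest located minimum at ωB97M-V/def2-TZVP//B3LYP-D3(BJ)/def2-SVP in the gas phase that comes to 5.1 kcal/mol. And how does the step from bare energy to free energy look on the geometry level? Going from electronic energy to free energy (harmonic, 1 atm) at B3LYP-D3(BJ)/def2-SVP in the gas phase moves the barrier, counted from the reactant at its lowest located minimum, by 0.5 kcal/mol, which counts as about the same.

What about the low modes? Treat them after Grimme and you read a barrier in free energy (low modes after Grimme, 1 atm) above the reactant at its lowest located minimum at ωB97M-V/def2-TZVP//B3LYP-D3(BJ)/def2-SVP in the gas phase that comes to 4.8 kcal/mol. And the standard state? Turn to the other standard state and you read a barrier in free energy (harmonic, 1 M) above the reactant at its lowest located minimum at ωB97M-V/def2-TZVP//B3LYP-D3(BJ)/def2-SVP in the gas phase that comes to 5.1 kcal/mol. With both choices made, the closure has a barrier in free energy (low modes after Grimme, 1 M) above the reactant at its lowest located minimum at ωB97M-V/def2-TZVP//B3LYP-D3(BJ)/def2-SVP in the gas phase that comes to 4.8 kcal/mol.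

Where does the step lead?

The closure ends with a reaction energy in electronic energy between the minima at the two ends of the path at B3LYP-D3(BJ)/def2-SVP in the gas phase that comes to -45.7 kcal/mol.

It also shows a reaction energy in electronic energy between the minima at the two ends of the path at ωB97M-V/def2-TZVP//B3LYP-D3(BJ)/def2-SVP in the gas phase that comes to -53.4 kcal/mol.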